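`OC[c:9]1[n:3][n:2][cH:7][n:6][n:4]1.CO[C:8]#[CH:10]`

Student: If the saddle point stays the same, how much does the barrier of a step depend on the level of theory?

Tutor: Let us take one step and begin with the drawing. The first molecule has a six-membered ring of four nitrogens and two carbons. C9 carries a hydroxymethyl group and has N3 and N4 as ring neighbours; C7 carries a hydrogen and has N2 and N6 as ring neighbours. The second molecule is an alkyne with a methoxy group on C8 and a hydrogen on C10. Written out, the reaction is `OC[c:9]1[n:3][n:2][cH:7][n:6][n:4]1.CO[C:8]#[CH:10]>>CO[C:8]1=[CH:10][C@H:7]2[N:2]=[N:3][C@:9]1(CO)[N:4]=[N:6]2`.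

As drawn, from left to right, this step is a Diels-Alder reaction of an azine with an alkyne.

Two new bonds form, C9-C8 and C7-C10. In the product, C9 and C7 are linked by three bridges of two atoms each: C8 and C10, N3 and N2, N4 and N6. The saddle point and the minima on both sides were optimised at B3LYP-D3(BJ)/def2-SVP, and every other level here is a single point on those geometries. How high is the barrier for this saddle point? What does each single point give? How far does each one differ from the starting number?

Here the level is B3LYP-D3(BJ)/def2-SVP in the gas phase, energies are told in electronic energy and a barrier is measured from the separated molecules, save where something else is named. For this saddle point the calculation finds a 7.3 kcal/mol barrier at B3LYP-D3(BJ)/def2-SVP in the gas phase, in electronic energy, above the separated molecules. Take the basis sets of the same family of levels first: one single point gives a 5.8 kcal/mol barrier at B3LYP-D3(BJ)/6-31G(d)//B3LYP-D3(BJ)/def2-SVP in the gas phase, in electronic energy, above the separated molecules. The next brings a 12.5 kcal/mol barrier at B3LYP-D3(BJ)/def2-TZVP//B3LYP-D3(BJ)/def2-SVP in the gas phase, in electronic energy, above the separated molecules. Then comes a 5.0 kcal/mol barrier at PBE0-D3(BJ)/def2-SVP//B3LYP-D3(BJ)/def2-SVP in the gas phase, in electronic energy, above the separated molecules. The last pair of single points starts with a 13.5 kcal/mol barrier at M06-2X/6-311+G(d,p)//B3LYP-D3(BJ)/def2-SVP in the gas phase, in electronic energy, above the separated molecules. The pair ends with a 15.8 kcal/mol barrier at M06-2X/def2-TZVP//B3LYP-D3(BJ)/def2-SVP in the gas phase, in electronic energy, above the separated molecules.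

Now the reaction energies, in the same sequence of levels. The step carries a reaction energy of -48.8 kcal/mol at B3LYP-D3(BJ)/def2-SVP in the gas phase, in electronic energy, between the separate, relaxed molecules of the two sides. The first single point gives a reaction energy of -51.7 kcal/mol at B3LYP-D3(BJ)/6-31G(d)//B3LYP-D3(BJ)/def2-SVP in the gas phase, in electronic energy, between the separate, relaxed molecules of the two sides. The second gives a reaction energy of -43.1 kcal/mol at B3LYP-D3(BJ)/def2-TZVP//B3LYP-D3(BJ)/def2-SVP in the gas phase, in electronic energy, between the separate, relaxed molecules of the two sides. The third gives a reaction energy of -57.5 kcal/mol at PBE0-D3(BJ)/def2-SVP//B3LYP-D3(BJ)/def2-SVP in the gas phase, in electronic energy, between the separate, relaxed molecules of the two sides. The fourth gives a reaction energy of -48.4 kcal/mol at M06-2X/6-311+G(d,p)//B3LYP-D3(BJ)/def2-SVP in the gas phase, in electronic energy, between the separate, relaxed molecules of the two sides. The fifth gives a reaction energy of -45.7 kcal/mol at M06-2X/def2-TZVP//B3LYP-D3(BJ)/def2-SVP in the gas phase, in electronic energy, between the separate, relaxed molecules of the two sides.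

That leaves your question itself: how far does each single point stand from the barrier at the level of the geometries? Beginning with the first basis set, going from B3LYP-D3(BJ)/def2-SVP to B3LYP-D3(BJ)/6-31G(d)//B3LYP-D3(BJ)/def2-SVP, in electronic energy in the gas phase, lowers the barrier, counted from the separated molecules, by 1.5 kcal/mol. For the second, going from B3LYP-D3(BJ)/def2-SVP to B3LYP-D3(BJ)/def2-TZVP//B3LYP-D3(BJ)/def2-SVP, in electronic energy in the gas phase, raises the barrier, counted from the separated molecules, by 5.2 kcal/mol. At the third single point, going from B3LYP-D3(BJ)/def2-SVP to PBE0-D3(BJ)/def2-SVP//B3LYP-D3(BJ)/def2-SVP, in electronic energy in the gas phase, lowers the barrier, counted from the separated molecules, by 2.3 kcal/mol. At the fourth, going from B3LYP-D3(BJ)/def2-SVP to M06-2X/6-311+G(d,p)//B3LYP-D3(BJ)/def2-SVP, in electronic energy in the gas phase, raises the barrier, counted from the separated molecules, by 6.2 kcal/mol. And at the fifth, going from B3LYP-D3(BJ)/def2-SVP to M06-2X/def2-TZVP//B3LYP-D3(BJ)/def2-SVP, in electronic energy in the gas phase, raises the barrier, counted from the separated molecules, by 8.5 kcal/mol.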